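Look at the two molecules before you think about any energy. The first reactant is `[H]/N=[CH:2]/[NH2:3]`: its carbon C2 carries an imine nitrogen by a double bond and the amino nitrogen N3 by a single bond. The second reactant is `N[CH:9]=[CH2:7]`: a carbon-carbon double bond in which C9 bears an amino group and C7 is a plain methylene end.

What has to change? In both channels N3-C2 breaks, and C9-C7 drops to a single bond. The fork lies in how the alkene is turned toward C2 and N3. In channel 1, C2-C7 forms and N3-C9 forms, which gives `[H]/N=[CH:2]/[CH2:7][CH:9](N)[NH2:3]`, with two amino groups on C9. In channel 2, C2-C9 forms and N3-C7 forms, which gives `[H]/N=[CH:2]/[C@@H:9](N)[CH2:7][NH2:3]`, with one amino group on C9 and the other on C7. In either case the reacting atoms at the transition state form a ring of four atoms.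

What would you expect from the drawings alone? A forecaster who saw only the structures reasoned that C2 would accept electron density, and mistook N3 for the nucleophilic end of its molecule, which in an amidine is the imine nitrogen. It reasoned that the amino group of the alkene would push electron density onto C7, and that C9 would become the electrophilic carbon of that pair. To the forecaster, channel 1 would pair each site with its proper opposite, while channel 2 would pair them the wrong way round. The forecaster expected that channel 1 would have the lower barrier, by a margin it thought usual for a matched against a mismatched arrangement.

Now to the saddle points, and a word on the yardstick: by bond order is meant the Wiberg bond order in the IAO basis, at B3LYP-D3(BJ)/def2-SVP on the data set's geometries. How far has each bond of channel 1 changed? The calculation gives this for the carbon-carbon bond: C2-C7 has made 77% of its change in bond order at the transition state of channel 1. For the two bonds to N3, N3-C9 has made 44% of its change in bond order, and N3-C2 has made 29% of its change in bond order. Set side by side, at the transition state of channel 1, N3-C9 is less advanced than C2-C7, and N3-C9 is further along than N3-C2 at the transition state of channel 1.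

And channel 2? There the calculation finds that C2-C9 has made 43% of its change in bond order at the transition state of channel 2, and N3-C7 has made 56% of its change in bond order. For the breaking bond, N3-C2 has made 26% of its change in bond order. Against that breaking bond, at the transition state of channel 2, C2-C9 is further along than N3-C2, and at the transition state of channel 2, N3-C7 is further along than N3-C2.

You now need energies, and a convention for them: energies are given in electronic energy at B3LYP-D3/TZVP in the gas phase, unless something else is named, and a barrier is counted from the separate reactants, each as the data set optimised it on its own. The energies are the RGD1 data set's own, at B3LYP-D3/TZVP; the set assigned each saddle point to its reaction with a trained classifier and reports no path followed from any of them at a DFT level; bond orders and charges are ours, at B3LYP-D3(BJ)/def2-SVP on the data set's geometries.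

How high are the two barriers? On the two barriers: the blind forecast that channel 1 would have the lower barrier holds: the barrier in electronic energy at B3LYP-D3/TZVP in the gas phase (above the separate reactants, each as the data set optimised it on its own) on channel 1, 52.3 kcal/mol, is lower than that on channel 2, 67.8 kcal/mol. On the size of the gap: the blind forecast of 7.0 kcal/mol for the gap by which channel 1 would lie below the other, both barriers taken in electronic energy at B3LYP-D3/TZVP in the gas phase (above the separate reactants, each as the data set optimised it on its own), came out 8.5 kcal/mol too small. As the calculation has it, the barrier in electronic energy at B3LYP-D3/TZVP in the gas phase (above the separate reactants, each as the data set optimised it on its own) of channel 2 lies 15.5 kcal/mol above that of channel 1. No winner is named among these channels: the data set holds further channels from this reactant that are not told here.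

What about the product sides? According to the calculation, the reaction energy in electronic energy at B3LYP-D3/TZVP in the gas phase (between the molecules of the two sides, each as the data set optimised it on its own) on channel 1, -8.3 kcal/mol, is lower than that on channel 2, -6.8 kcal/mol.

What sets the two transition states apart? Take the position: the transition state is central in both channels. Take the average over the bonds: the mean share of their change in bond order that the three forming and breaking bonds have made at the transition state of channel 2, 42%, is smaller than that at the transition state of channel 1, 50%. Take the bond that both channels share: the share of its change in bond order that N3-C2 has made at the transition state of channel 1, 29%, and that at the transition state of channel 2, 26%, are about the same. Finally ask how evenly the changes are spread over the bonds, and the calculation finds that the synchronicity at the transition state of channel 2, 0.82, is larger than that at the transition state of channel 1, 0.73.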